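To the forecaster, the reaction `C[C:8]([N:7]=[C:6]=O)=[CH2:2]>>C[C:8]1=[N:7][C:6](=O)[CH2:2]1` was a four-electron ring closure of a conjugated chain of four atoms. The drawn structures show what has to happen. In the open reactant `[CH2:2]=[C:8](C)[N:7]=[C:6]=O` the methylene carbon C2 and the isocyanate carbon C6 stand at the two ends of the chain C2, C8, N7, C6. In the product `C[C:8]1=[N:7][C:6](=O)[CH2:2]1` they are joined, and the molecule has a ring of four atoms with the carbonyl oxygen outside it. C2-C6 forms. C8-C2 drops to a single bond, C8-N7 rises to a double bond, and N7-C6 drops to a single bond.

The forecaster reasoned that the small ring with its two trigonal carbons would be costly and that the cumulated isocyanate would give up its conjugation. It reasoned that the closure should therefore cost energy overall. From this the forecaster inferred that the transition state would look like the closed product, with the chain already bent toward a ring. The new carbon-carbon contact was expected to be correspondingly short for a closure of this kind. For the barrier the forecaster thought of the hydrocarbon parent of such closures, and it reasoned that the heteroatoms in the chain and the loss of the isocyanate's stabilisation should add something to that cost.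

In the calculation the reacting atoms form a ring of four atoms at the saddle point, which carries a single imaginary frequency of 740i cm-1, and the path runs in one stage. The optimised structure has C2-C6 measuring 2.01 Å at the transition state, against C2-C6 measuring 1.55 Å at the product end of the path. On this distance, the blind forecast of 1.95 Å for C2-C6 at the transition state was 0.06 Å too short, which counts as a hit.

The energies need a convention: the level is ωB97M-V/def2-TZVP//B3LYP-D3(BJ)/def2-SVP in the gas phase and the energies are given in electronic energy, unless something else is named; a barrier is counted from the minimum at the reactant end of the path. The closure is found to have a reaction energy in electronic energy between the minima at the two ends of the path at ωB97M-V/def2-TZVP//B3LYP-D3(BJ)/def2-SVP in the gas phase that comes to 13.1 kcal/mol. The climb from the open chain comes out as a barrier of 38.9 kcal/mol in electronic energy above the minimum at the reactant end of the path at ωB97M-V/def2-TZVP//B3LYP-D3(BJ)/def2-SVP in the gas phase. The blind forecast of 40.0 kcal/mol for the barrier in electronic energy above the minimum at the reactant end of the path at ωB97M-V/def2-TZVP//B3LYP-D3(BJ)/def2-SVP in the gas phase was 1.1 kcal/mol too high, which counts as a hit.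

What remains is how the bonding is distributed at the saddle point, and for this charges are IAO charges and bond orders are Wiberg bond orders in the IAO basis, at B3LYP-D3(BJ)/def2-SVP. The two ends of the chain carry a charge of -0.33 e on C2 at the reactant end of the path and a charge of 0.51 e on C6. At the saddle point the computed values are a charge of -0.43 e on C2 at the transition state and a charge of 0.49 e on C6. The new bond shows a bond order of 0.46 for C2-C6, and C2-C6 has covered 46% of the way to its product bond order. Along the chain the analysis finds a bond order of 1.32 for C8-C2, a bond order of 1.36 for C8-N7 and a bond order of 1.36 for N7-C6. As to where on the path the saddle point lies, the blind forecast that the transition state would be late does not hold: the saddle point is central.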